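What the forecaster could see: the two structures, the bonds that change, the level and the medium. What it could not see: any number from the calculation. The step on the table is `O=C1CC[N+:2](=[CH2:3])[N-:5]1.FC[C:1]#[CH:4]>>O=C1CC[N:2]2[CH2:3][CH:4]=[C:1](CF)[N:5]12`.

The step drawn here, read from left to right, is a 1,3-dipolar cycloaddition of an azomethine imine to an alkyne.

Partner A is `[CH2:3]=[N+:2]1CCC(=O)[N-:5]1`, which bears N2, C3 and N5, and partner B is `[CH:4]#[C:1]CF`, which bears C1 and C4.

Before any number, the atoms. Partner A holds a five-membered ring with a carbonyl group in it. N2 and N5 are neighbours in that ring, N2 with a formal plus charge and N5 with a formal minus charge, and C3 is a methylene end double-bonded to N2. In partner B, C1 carries the fluoromethyl group and C4 carries a hydrogen. Two bonds form, C3-C4 and N5-C1. C3-N2 drops to a single bond, and C4-C1 ends up as a double bond in the product.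

Now the forecaster's route to a barrier. The forecaster thought that partner A would be an electron-rich dipole with its highest occupied orbital on N5 and C3. It reasoned that the fluoromethyl group should activate partner B only mildly. The forecaster expected a moderate orbital gap between the partners. It argued that an alkyne would be a poorer partner than an alkene, and that its linear shape would have to bend on the way up. The forecaster inferred its barrier estimate from these points.

Then its route to the two lengths. The forecaster reasoned that C4 would be the more accessible alkyne carbon. It assumed that a carbon-carbon bond would tolerate the smaller distortion. It thought that the fluoromethyl group on C1 would partly shield that carbon from N5. The forecaster expected C3-C4 to be the more advanced bond and N5-C1 to lag.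

Last, the look of the saddle point. The forecaster pictured partner B only slightly bent and partner A only partly pyramidalized. It judged that the transition state would sit centrally between reactants and product.

Now the calculation. Before any energy, the convention: the level is M06-2X/def2-TZVP//B3LYP-D3(BJ)/def2-SVP in the gas phase, the energies are given in electronic energy and a barrier is counted from the separated molecules, unless something else is named.

How high is the climb? On the geometries optimised at B3LYP-D3(BJ)/def2-SVP, the saddle point's and those of the minima on both sides, the barrier in electronic energy above the separated molecules in the gas phase comes to 6.0 kcal/mol at B3LYP-D3(BJ)/def2-TZVP, 6.5 kcal/mol at ωB97M-V/def2-TZVP and 7.3 kcal/mol at M06-2X/def2-TZVP. The blind forecast of 16.0 kcal/mol for the barrier in electronic energy above the separated molecules at M06-2X/def2-TZVP//B3LYP-D3(BJ)/def2-SVP in the gas phase was 8.7 kcal/mol too high.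

Over the step as a whole, the calculation has a reaction energy of -58.7 kcal/mol at M06-2X/def2-TZVP//B3LYP-D3(BJ)/def2-SVP in the gas phase, in electronic energy, between the separate, relaxed molecules of the two sides.

Getting both partners into their saddle-point shapes has a price. The electronic distortion energy of partner A at B3LYP-D3(BJ)/def2-SVP in the gas phase, 10.8 kcal/mol, is larger than that of partner B, 9.0 kcal/mol. Set against that price is an electronic interaction energy of -18.1 kcal/mol between the two distorted partners at the transition state at B3LYP-D3(BJ)/def2-SVP in the gas phase.

On to the geometry. The optimised structure has C3-C4 measuring 2.14 Å at the transition state. The forecast of 2.20 Å for C3-C4 was 0.06 Å too long, which counts as a hit.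

On the nitrogen side, the same structure shows N5-C1 measuring 2.37 Å. The forecast of 2.40 Å for N5-C1 was 0.03 Å too long, which counts as a hit.

For scale, the path ends with C3-C4 measuring 1.51 Å at the product end of the path and N5-C1 measuring 1.40 Å.

The bond orders are of Wiberg's kind, in the IAO basis and the charges are IAO charges, at B3LYP-D3(BJ)/def2-SVP. Back at the saddle point, the structure carries a bond order of 0.36 for C3-C4 at the transition state and a bond order of 0.22 for N5-C1. The two drawn multiple bonds show a bond order of 1.39 for C3-N2 and a bond order of 2.51 for C4-C1.

Charge between the partners is the next thing to note down: partner A has given up 0.03 e of charge at the transition state, and partner B has taken up 0.03 e of charge at the transition state.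

How far along is the step at this point? C3-C4 stands at 35% of its change in bond order at the transition state, and N5-C1 stands at 20% of its change in bond order. The two forming bonds have made 28% of their change in bond order on average. The blind forecast that the transition state would be central does not hold: the transition state is early.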